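What do the drawn structures say before any energy is asked for? In `C[NH:5][C:4]#N`, N5 bears a methyl group and one hydrogen, and it is bonded to C4, the carbon of the cyano group. In `C/[CH:2]=[C:3](\C)N`, C2 bears a methyl group and one hydrogen; its doubly bonded neighbour C3 bears a methyl group and an amino group. The product `C[CH:2]([C:4]#N)[C:3](C)(N)[NH:5]C` has the cyano carbon on C2 and the methylamino nitrogen on C3. Reading one side against the other: N5-C4 breaks, C4-C2 forms, N5-C3 forms, and C3-C2 drops to a single bond. At the saddle point the reacting atoms C2, C3, N5 and C4 form a ring of four atoms.

How high is the barrier to this exchange of bonds? And how does the number depend on the level at which it is evaluated? A number means nothing until its convention is fixed: energies are given in electronic energy at B3LYP-D3(BJ)/def2-SVP in the gas phase, unless something else is named, and a barrier is counted from the separated molecules. The saddle point and the minima on both sides were optimised at B3LYP-D3(BJ)/def2-SVP; the two other levels are single points on those geometries.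

What has to be known next is the shift for each of these two levels. For the M06-2X single points, in electronic energy in the gas phase, the change from B3LYP-D3(BJ)/def2-SVP to M06-2X/def2-TZVP//B3LYP-D3(BJ)/def2-SVP raises the barrier, counted from the separated molecules, by 6.8 kcal/mol. For the ωB97M-V single points, in electronic energy in the gas phase, the change from B3LYP-D3(BJ)/def2-SVP to ωB97M-V/def2-TZVP//B3LYP-D3(BJ)/def2-SVP raises the barrier, counted from the separated molecules, by 4.4 kcal/mol.

With the shifts known, what are the barriers themselves? In the calculation, on the geometries optimised at B3LYP-D3(BJ)/def2-SVP, the saddle point's and those of the minima on both sides, the barrier in electronic energy above the separated molecules in the gas phase comes to 34.8 kcal/mol at B3LYP-D3(BJ)/def2-SVP, 41.6 kcal/mol at M06-2X/def2-TZVP and 39.2 kcal/mol at ωB97M-V/def2-TZVP.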